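The ring of `CN1[CH2:4][CH:7]=[C:2](c2ccccc2Cl)[CH2:5]1` has five members. Its nitrogen carries a methyl group and stands between C4 and C5. C4 bears H4 and C5 bears H5, and these are the two hydrogens that leave. C7 and C2 share the ring double bond, and C2 carries the ortho-chlorophenyl group. The whole change as drawn is `CN1[CH2:4][CH:7]=[C:2](c2ccccc2Cl)[CH2:5]1>>Cn1[cH:4][cH:7][c:2](-c2ccccc2Cl)[cH:5]1.[H][H]`.

As drawn, from left to right, this step is a loss of dihydrogen from a five-membered ring (a 1,4-elimination across the ring).

The bonds H4-C4 and C5-H5 break, and H4-H5 forms. C4-C7 and C2-C5 rise to double bonds, and C7-C2 drops to a single bond.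

The forecaster argued that two strong carbon-hydrogen bonds must stretch before the new hydrogen-hydrogen bond and the aromatic ring pay anything back. The forecaster reasoned that the nitrogen lone pair should help at C4 and C5. The aryl group on C2 should help slightly as well. It expected the nitrogen to put the barrier a little below that of the all-carbon case. For the reaction energy, the forecaster reasoned that a pyrrole ring brings a smaller aromatic gain than a benzene ring. It expected the swap of two carbon-hydrogen bonds for one hydrogen-hydrogen bond to leave the step uphill in electronic energy.

For the numbers, what follows is electronic energy at ωB97M-V/def2-TZVP on geometries from B3LYP-D3(BJ)/def2-SVP in the gas phase wherever nothing else is named, with each barrier counted from the reactant at its lowest located minimum. The calculation finds a 47.1 kcal/mol barrier in electronic energy above the reactant at its lowest located minimum at ωB97M-V/def2-TZVP//B3LYP-D3(BJ)/def2-SVP in the gas phase. The blind forecast of 44.0 kcal/mol for the barrier in electronic energy above the reactant at its lowest located minimum at ωB97M-V/def2-TZVP//B3LYP-D3(BJ)/def2-SVP in the gas phase came out 3.1 kcal/mol too low.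

Zero-point energy enters next, giving a 42.5 kcal/mol barrier in electronic energy with zero-point energy above the reactant at its lowest located minimum at ωB97M-V/def2-TZVP//B3LYP-D3(BJ)/def2-SVP in the gas phase. The enthalpy of activation is the heat a molecule must take up to reach the saddle point, with its vibrations and thermal motion counted in. That quantity comes to a 42.1 kcal/mol barrier in enthalpy above the reactant at its lowest located minimum at ωB97M-V/def2-TZVP//B3LYP-D3(BJ)/def2-SVP in the gas phase. Free energy comes next with a 43.1 kcal/mol barrier in free energy (harmonic, 1 atm) above the reactant at its lowest located minimum at ωB97M-V/def2-TZVP//B3LYP-D3(BJ)/def2-SVP in the gas phase, and the change of standard state gives a 43.1 kcal/mol barrier in free energy (harmonic, 1 M) above the reactant at its lowest located minimum at ωB97M-V/def2-TZVP//B3LYP-D3(BJ)/def2-SVP in the gas phase. With the low modes handled separately, the step has a 43.0 kcal/mol barrier in free energy (low modes after Grimme, 1 atm) above the reactant at its lowest located minimum at ωB97M-V/def2-TZVP//B3LYP-D3(BJ)/def2-SVP in the gas phase, and the other standard state gives a 43.0 kcal/mol barrier in free energy (low modes after Grimme, 1 M) above the reactant at its lowest located minimum at ωB97M-V/def2-TZVP//B3LYP-D3(BJ)/def2-SVP in the gas phase.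

The same structures can also be scored by other methods, and the barrier in electronic energy above the reactant at its lowest located minimum in the gas phase, always with the saddle point and the minima on both sides as optimised at B3LYP-D3(BJ)/def2-SVP, comes to 44.9 kcal/mol at B3LYP-D3(BJ)/def2-SVP, 47.8 kcal/mol at B3LYP-D3(BJ)/6-31G(d), 44.0 kcal/mol at PBE0-D3(BJ)/def2-SVP and 47.1 kcal/mol at ωB97M-V/def2-TZVP. Side by side, going from B3LYP-D3(BJ)/def2-SVP to B3LYP-D3(BJ)/6-31G(d)//B3LYP-D3(BJ)/def2-SVP, in electronic energy in the gas phase, raises the barrier, counted from the reactant at its lowest located minimum, by 3.0 kcal/mol, while going from B3LYP-D3(BJ)/def2-SVP to PBE0-D3(BJ)/def2-SVP//B3LYP-D3(BJ)/def2-SVP, in electronic energy in the gas phase, moves the barrier, counted from the reactant at its lowest located minimum, by 0.9 kcal/mol, which counts as about the same.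

Where the step leads comes last. The far end of the path lies at a reaction energy of 3.8 kcal/mol in electronic energy between the minima at the two ends of the path at ωB97M-V/def2-TZVP//B3LYP-D3(BJ)/def2-SVP in the gas phase. Beside it stands a reaction energy of 1.5 kcal/mol in electronic energy between the minima at the two ends of the path at B3LYP-D3(BJ)/def2-SVP in the gas phase. The final figure is a reaction energy of 5.3 kcal/mol in electronic energy between the separate, relaxed molecules of the two sides at ωB97M-V/def2-TZVP//B3LYP-D3(BJ)/def2-SVP in the gas phase. The blind forecast of 7.0 kcal/mol for the reaction energy in electronic energy between the separate, relaxed molecules of the two sides at ωB97M-V/def2-TZVP//B3LYP-D3(BJ)/def2-SVP in the gas phase came out 1.7 kcal/mol too high, which counts as a hit.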